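Two bonds have to be made in `C[C:2]#[N+:6][S-:7].c1coc([CH:1]=[O:9])n1>>C[C:2]1=[N:6][S:7][C@H:1](c2ncco2)[O:9]1`: C2-O9 and S7-C1. Two further bonds are drawn with a new order on the right: C2-N6 goes from triple to double, and O9-C1 drops to a single bond. The molecule `C[C:2]#[N+:6][S-:7]` is a chain of three reacting atoms. C2 carries the methyl group and is triple-bonded to N6, N6 bears a formal positive charge, and S7, at the end of the chain, bears a formal negative charge. The molecule `[O:9]=[CH:1]c1ncco1` offers a carbonyl group, with C1 double-bonded to O9, and C1 also carries a hydrogen and an oxazole ring. C2 is joined to O9 and S7 to C1, so the two molecules become linked at both ends of the chain, and N6 stays between C2 and S7. The product `C[C:2]1=[N:6][S:7][C@H:1](c2ncco2)[O:9]1` contains a new five-membered ring beside the oxazole ring. Its ring atoms run C2, N6, S7, C1, O9. The formal charges on N6 and S7 are absent from this drawing, and the methyl group and the oxazole ring appear unchanged on both sides.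

As drawn, from left to right, this step is a 1,3-dipolar cycloaddition of a nitrile sulfide to a carbonyl group.

The path can now be followed from the reactant end. In what comes next, energies are given in electronic energy at B3LYP-D3(BJ)/def2-SVP in the gas phase, unless something else is named, and a barrier is counted from the complex of the two partners. Likewise, bond orders are Wiberg bond orders in the IAO basis and charges are IAO charges. The path has a single stage. What distances separate C2 from O9 and S7 from C1 on this path? 1% into the stretch of the path in which the bonds change, the electronic energy at B3LYP-D3(BJ)/def2-SVP in the gas phase stands at 2.7 kcal/mol above the complex of the two partners; C2-O9 is 2.51 Å long (bond order 0.03), S7-C1 is 2.88 Å long (0.10). Where does the transition state lie? The transition state comes at 44% of the stretch of the path in which the bonds change. Judged by how far the bond changes have come, the transition state is early. How high does the transition state stand? The climb comes out as a barrier of 9.7 kcal/mol in electronic energy above the complex of the two partners at B3LYP-D3(BJ)/def2-SVP in the gas phase. Beside it stands a barrier of 10.3 kcal/mol in electronic energy above the complex of the two partners at ωB97M-V/def2-TZVP//B3LYP-D3(BJ)/def2-SVP in the gas phase. What do the same two pairs, C2 and O9, S7 and C1, show once the path has passed the transition state? 97% into the stretch of the path in which the bonds change, the electronic energy at B3LYP-D3(BJ)/def2-SVP in the gas phase stands at 15.6 kcal/mol below the complex of the two partners; C2-O9 is 1.39 Å long (bond order 0.98), S7-C1 is 2.05 Å long (0.83). The point at 97% of that stretch is not the path's end: its energy stands 4.4 kcal/mol above the minimum at the product end of the path. The step has a reaction energy of -20.0 kcal/mol in electronic energy between the minima at the two ends of the path at B3LYP-D3(BJ)/def2-SVP in the gas phase. B3LYP-D3(BJ)/def2-SVP puts this step's reaction energy too high: on the same geometries ωB97M-V/def2-TZVP gives -30.5 kcal/mol.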